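For the reaction `COC(OC)/[C:2](C)=[S+:9]/[O-:1].CC(=O)[C:3]#[CH:8]>>COC(OC)[C@:2]1(C)[S:9][O:1][C:3](C(C)=O)=[CH:8]1`, which bonds change, in what order, and how high is the barrier on the way from the reactant end of the path to the product end?

At the reactant end of the path the atoms stand as drawn, in two molecules. The sulfine `COC(OC)/[C:2](C)=[S+:9]/[O-:1]` has a sulfur atom, S9, with a formal positive charge. S9 carries a double bond to carbon C2 and a single bond to oxygen O1, and O1 holds a formal negative charge. C2 bears a methyl group and a dimethoxymethyl group. The alkyne `CC(=O)[C:3]#[CH:8]` has a triple bond between C3 and C8: C3 bears the acetyl group, and C8 bears one hydrogen.

The step drawn here, read from left to right, is a 1,3-dipolar cycloaddition of a sulfine (a thiocarbonyl oxide) to an alkyne.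

Reading the two sides of the reaction against each other gives the list of changes. In the product `COC(OC)[C@@:2]1(C)[CH:8]=[C:3](C(C)=O)[O:1][S:9]1`, C2 is joined to C8 and O1 is joined to C3. Two bonds form: C2-C8 and O1-C3. C2-S9 drops to a single bond, and C8-C3 drops to a double bond. No bond breaks as drawn: S9 stays joined to both C2 and O1, and C8 stays joined to C3. The atoms C2, S9, O1, C3 and C8 make up a five-membered ring. Three of its atoms, C2, S9 and O1, come from the sulfine, and the other two, C3 and C8, come from the alkyne. The methyl and dimethoxymethyl groups stay on C2, which now carries four different groups. The acetyl group stays on C3, and the hydrogen stays on C8.

Three questions stay open. Where on the path does the transition state lie? How high is the barrier? Do the two new bonds change together or one after the other?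

The level is B3LYP-D3(BJ)/def2-SVP in the gas phase and the energies are given in electronic energy, unless something else is named; a barrier is counted from the complex of the two partners. The charges are IAO charges and the bond orders are of Wiberg's kind, in the IAO basis.

The two distances to watch are C2-C8 and O1-C3, the gaps across which the new bonds close. At 1% of the stretch of the path in which the bonds change the electronic energy at B3LYP-D3(BJ)/def2-SVP in the gas phase is 7.4 kcal/mol above the complex of the two partners, with C2-C8 at 2.56 Å (bond order 0.07), O1-C3 at 2.68 Å (0.04).

The transition state is the next place to look at. The transition state comes at 33% of the stretch of the path in which the bonds change, and judged by how far the bond changes have come, the transition state is early. The climb to this saddle point comes out as a 15.6 kcal/mol barrier in electronic energy above the complex of the two partners at B3LYP-D3(BJ)/def2-SVP in the gas phase. Beside it stands a 23.2 kcal/mol barrier in electronic energy above the complex of the two partners at ωB97M-V/def2-TZVP//B3LYP-D3(BJ)/def2-SVP in the gas phase.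

Which of the two new bonds has come further at the saddle point? C2-C8 is further along than O1-C3 at the transition state. And over the whole stretch, do the two change together or one after the other? Along the path C2-C8 changes before O1-C3. C2-C8 reaches half of its change at 37% of the stretch of the path in which the bonds change, and O1-C3 reaches half of its change at 63% of that stretch.

What remains to look at is the same pair of distances, C2-C8 and O1-C3, at the close of the stretch in which the bonds change. At 100% of the stretch of the path in which the bonds change the electronic energy at B3LYP-D3(BJ)/def2-SVP in the gas phase is 37.8 kcal/mol below the complex of the two partners, with C2-C8 at 1.54 Å (bond order 0.97), O1-C3 at 1.42 Å (0.98). The point at 100% of that stretch is not the path's end: its energy stands 18.8 kcal/mol above the minimum at the product end of the path. The calculation gives a -56.6 kcal/mol reaction energy in electronic energy between the minima at the two ends of the path at B3LYP-D3(BJ)/def2-SVP in the gas phase. The def2-SVP basis is too small for the bonds of oxidised sulfur. This step's reaction energy is better taken from ωB97M-V/def2-TZVP, which on the same geometries gives -47.8 kcal/mol.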